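Start with what the drawing itself can vouch for: `CC[C:10]([N-:3][N+:8]#[C:2]C)=[C:6](C)[CH3:1]>>CC/[C:10](=[N:3]/[N:8]=[CH:2]/C)[C:6](C)=[CH2:1]`. On the left, C2 carries a methyl group and is bonded to N8, which bears the formal positive charge. N3, beside it, bears the formal negative charge and is bonded to C10. C10 carries an ethyl group and is double-bonded to C6. C6 carries a methyl group and also C1, a second methyl carbon, and C1 holds H1. Reading across to the right, H1-C1 breaks and H1-C2 forms. C1-C6 rises to a double bond, C10-N3 rises to a double bond, C2-N8 drops from a triple to a double bond and C6-C10 drops to a single bond.

As drawn, from left to right, this step is a [1,6] shift of hydrogen from a methyl group, cis to the dipole on the far carbon of the vinyl group, to the nitrile carbon of an N-vinyl nitrile imine, giving an azine. This shift is one of two rival steps of this nitrile imine, and this calculation does not show it to beat the other, ring closure to a 4H-pyrazole.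

What, then, has to be known about this step itself? How high is its saddle point? How far does the product lie from the reactant? And how much of each answer belongs to one level of theory? The saddle point and the minima on both sides were optimised at B3LYP-D3(BJ)/def2-SVP, and every other level met below is a single point on those geometries. Here the level is B3LYP-D3(BJ)/def2-SVP in the gas phase, energies are told in electronic energy and a barrier is measured from the reactant at its lowest located minimum, save where something else is named.

The height of the saddle point comes up for inspection now. The geometry's own level brings a barrier that comes to 23.5 kcal/mol above the reactant at its lowest located minimum, in electronic energy at B3LYP-D3(BJ)/def2-SVP in the gas phase. Is that figure tied to its level? A single point with the same basis set brings a barrier that comes to 24.8 kcal/mol above the reactant at its lowest located minimum, in electronic energy at B3LYP/def2-SVP//B3LYP-D3(BJ)/def2-SVP in the gas phase. Another basis set on those geometries yields a barrier that comes to 24.0 kcal/mol above the reactant at its lowest located minimum, in electronic energy at B3LYP-D3(BJ)/def2-TZVP//B3LYP-D3(BJ)/def2-SVP in the gas phase. A different functional enters with a barrier that comes to 25.0 kcal/mol above the reactant at its lowest located minimum, in electronic energy at M06-2X/6-31G(d)//B3LYP-D3(BJ)/def2-SVP in the gas phase. Keeping that functional and changing its basis set brings a barrier that comes to 26.5 kcal/mol above the reactant at its lowest located minimum, in electronic energy at M06-2X/def2-TZVP//B3LYP-D3(BJ)/def2-SVP in the gas phase. The remaining single point yields a barrier that comes to 23.6 kcal/mol above the reactant at its lowest located minimum, in electronic energy at ωB97X-D/6-311+G(d,p)//B3LYP-D3(BJ)/def2-SVP in the gas phase.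

What about the product side, taken in the same order? The geometry's own level records a reaction energy of -19.0 kcal/mol between the reactant and the product, each at its lowest located minimum, in electronic energy at B3LYP-D3(BJ)/def2-SVP in the gas phase. Next stands a reaction energy of -18.5 kcal/mol between the reactant and the product, each at its lowest located minimum, in electronic energy at B3LYP/def2-SVP//B3LYP-D3(BJ)/def2-SVP in the gas phase. The following single point brings a reaction energy of -21.2 kcal/mol between the reactant and the product, each at its lowest located minimum, in electronic energy at B3LYP-D3(BJ)/def2-TZVP//B3LYP-D3(BJ)/def2-SVP in the gas phase. Then comes a reaction energy of -24.1 kcal/mol between the reactant and the product, each at its lowest located minimum, in electronic energy at M06-2X/6-31G(d)//B3LYP-D3(BJ)/def2-SVP in the gas phase. After that stands a reaction energy of -23.6 kcal/mol between the reactant and the product, each at its lowest located minimum, in electronic energy at M06-2X/def2-TZVP//B3LYP-D3(BJ)/def2-SVP in the gas phase. The remaining entry is a reaction energy of -25.7 kcal/mol between the reactant and the product, each at its lowest located minimum, in electronic energy at ωB97X-D/6-311+G(d,p)//B3LYP-D3(BJ)/def2-SVP in the gas phase.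

One question remains: what separates each barrier from the one at the geometry's own level? The levels keep their order here too. Set against B3LYP-D3(BJ)/def2-SVP, B3LYP/def2-SVP//B3LYP-D3(BJ)/def2-SVP raises the barrier, counted from the reactant at its lowest located minimum, by 1.3 kcal/mol; both barriers are in electronic energy in the gas phase. For the other basis set, set against B3LYP-D3(BJ)/def2-SVP, B3LYP-D3(BJ)/def2-TZVP//B3LYP-D3(BJ)/def2-SVP moves the barrier, counted from the reactant at its lowest located minimum, by 0.5 kcal/mol: the two values count as about the same; both barriers are in electronic energy in the gas phase. With the different functional, set against B3LYP-D3(BJ)/def2-SVP, M06-2X/6-31G(d)//B3LYP-D3(BJ)/def2-SVP raises the barrier, counted from the reactant at its lowest located minimum, by 1.5 kcal/mol; both barriers are in electronic energy in the gas phase. With that functional on its other basis set, set against B3LYP-D3(BJ)/def2-SVP, M06-2X/def2-TZVP//B3LYP-D3(BJ)/def2-SVP raises the barrier, counted from the reactant at its lowest located minimum, by 3.0 kcal/mol; both barriers are in electronic energy in the gas phase. And for the remaining single point, set against B3LYP-D3(BJ)/def2-SVP, ωB97X-D/6-311+G(d,p)//B3LYP-D3(BJ)/def2-SVP moves the barrier, counted from the reactant at its lowest located minimum, by 0.1 kcal/mol: the two values count as about the same; both barriers are in electronic energy in the gas phase.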